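`N[C@@H:1]([C:7](=O)O)[CH2:8][OH:2]`

Four atoms form the ring in which the bonds change: C1, C7, O2 and C8. In the reactant `N[C@@H:1]([C:7](=O)O)[CH2:8][OH:2]` the carboxyl carbon C7 hangs on C1, and the hydroxyl oxygen O2 sits on the neighbouring methylene carbon C8. Between reactant and products C7-O2 forms, C1-C7 breaks and C8-O2 breaks, while C1-C8 rises to a double bond. The whole step reads `N[C@@H:1]([C:7](=O)O)[CH2:8][OH:2]>>N[CH:1]=[CH2:8].O=[C:7](O)[OH:2]`.

What is changed? In the hydroxy member C7 bears a hydroxy group; in the amino member, `N[C:7](=O)[C@H:1](N)[CH2:8][OH:2]`, an amino group stands in its place. The varied group sits directly on C7, an atom that takes on one bond and gives up another.

What does this exchange do to the barrier? For the energies, unless something else is named, an energy here is an electronic energy at B3LYP-D3/TZVP in the gas phase, and a barrier is counted from the reactant as the data set optimised it on its own. The energies are the RGD1 data set's own, at B3LYP-D3/TZVP; the set assigned each saddle point to its reaction with a trained classifier and reports no path followed from any of them at a DFT level; bond orders and charges are ours, at B3LYP-D3(BJ)/def2-SVP on the data set's geometries. The calculation finds that from the amino member to the hydroxy member the barrier in electronic energy at B3LYP-D3/TZVP in the gas phase (above the reactant as the data set optimised it on its own) goes down by 8.5 kcal/mol, from 74.1 kcal/mol to 65.6 kcal/mol.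

Where do the two steps come out in energy? According to the calculation, the reaction energy in electronic energy at B3LYP-D3/TZVP in the gas phase (between the molecules of the two sides, each as the data set optimised it on its own) for the amino member, 14.7 kcal/mol, is lower than that for the hydroxy member, 16.0 kcal/mol.

Now the two saddle points. The group stands on C7. The bonds of C7 are the ones to ask about, beginning with the new one to oxygen. How long is it? The calculation gives that C7-O2 at the transition state of the amino member, 1.66 Å, is longer than that bond at the transition state of the hydroxy member, 1.55 Å.

And the carbon-carbon bond that C7 gives up? Here C1-C7 at the transition state of the amino member, 1.93 Å, is longer than that bond at the transition state of the hydroxy member, 1.84 Å.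

What is shared by the two saddle points? By the calculation, the two members are about the same in the C8-O2 distance and the mean share of their change in bond order that the three forming and breaking bonds have made, all at the transition state.

How far has each bond come? Here by bond order is meant the Wiberg bond order in the IAO basis, at B3LYP-D3(BJ)/def2-SVP on the data set's geometries. In the calculation the transition state is central in both members. Within the hydroxy member, at the transition state of the hydroxy member, C7-O2 and C8-O2 are about equally far along, and C8-O2 is further along than C1-C7 at the transition state of the hydroxy member. For the amino member, C8-O2 and C7-O2 are about equally far along at the transition state of the amino member.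

How evenly do the bonds change? The calculation gives that the synchronicity at the transition state of the amino member, 0.94, is larger than that at the transition state of the hydroxy member, 0.88.

Which distance at the transition state goes with the lower barrier?

In this pair the lower barrier in electronic energy at B3LYP-D3/TZVP in the gas phase goes with the shorter C1-C7 distance at the transition state.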